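`CC(C)(C)[C:5]([CH+]/[CH:2]=[CH:4]/C)=[CH2:3]`

You have a tert-butyl group on C5 and a methyl group on C4, and here is the reaction as drawn: `CC(C)(C)[C:5]([CH+]/[CH:2]=[CH:4]/C)=[CH2:3]>>CC(C)(C)[C+:5]1C=[CH:2][C@@H:4](C)[CH2:3]1`. The step drawn here, read from left to right, is a 4 pi electrocyclic ring closure of a pentadienyl cation.

Read the left-hand side with me. What does the chain look like? Five carbons stand in a row: C3, C5, an unlabelled carbon, C2 and C4. C3 is a bare methylene end, double-bonded to C5. C5 has no hydrogen: it carries the tert-butyl group and is joined to the unlabelled carbon. That unlabelled carbon has one hydrogen and bears the positive charge as drawn, with a double bond on either side of it in the chain. On its other side stands C2, which also has one hydrogen and is double-bonded to C4. C4 carries one hydrogen and the methyl group.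

Which atoms have to meet? The two ends of the chain, C3 and C4. The bond C3-C4 forms, joining the methylene end to the carbon with the methyl group. C3-C5 drops to a single bond, and C2-C4 drops to a single bond.

What is new on the right-hand side? The product holds a ring of five carbons. The ring's one double bond now lies between C2 and the unlabelled carbon. The positive charge stands on C5, beside its tert-butyl group, and C4 is now a stereocentre, drawn with one defined configuration.

Electronic energies in the gas phase, barriers from the reactant at its lowest located minimum; both levels on geometries from B3LYP-D3(BJ)/def2-SVP. -1.8 kcal/mol: by so much this step's barrier moves from B3LYP/def2-SVP, 9.6 kcal/mol, to B3LYP-D3(BJ)/def2-SVP, 7.8 kcal/mol. Eight of ten of the 188 steps of its class computed alike show a move between -2.4 kcal/mol and -0.2 kcal/mol, with a median of -1.3 kcal/mol: this step lies inside that span. In eight of ten or more of these steps the class's median, added to the barrier at B3LYP/def2-SVP, gave the barrier at B3LYP-D3(BJ)/def2-SVP to within 1.1 kcal/mol: on a next step of the class computed alike allow for that much. This step's own sum, 8.3 kcal/mol, misses its barrier at B3LYP-D3(BJ)/def2-SVP by 0.5 kcal/mol: within the allowance; without the median added the miss is 1.8 kcal/mol; this step is one of the 188 steps counted.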